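Let us put on the board what the forecaster could see and what it could not. It had the two drawn structures, the list of bonds that change, the level, the medium and the questions. It had no energy, no length and no bond order from the calculation. To name the molecules: partner A is `Cl[c:5]1[cH:2][cH:4][cH:9]o1`, which bears C2, C4, C5 and C9, and partner B is `O=C1C=CC(=O)[C:7](Cl)=[CH:6]1`, which bears C6 and C7. The labelled reaction is `Cl[c:5]1o[cH:9][cH:4][cH:2]1.O=C1C=CC(=O)[CH:6]=[C:7]1Cl>>O=C1C=CC(=O)[C@@H:6]2[C@:5]3(Cl)O[C@@H:9]([CH:4]=[CH:2]3)[C@:7]12Cl`.

We read the drawing together. Partner A is a five-membered ring with one oxygen, and its chlorine stands on C5. Partner B is a six-membered ring with two carbonyl groups, and its chlorine stands on C7, next to C6, which bears a hydrogen. C5-C6 forms and C9-C7 forms. C2-C4 rises to a double bond. C6-C7 drops to a single bond. The product is `O=C1C=CC(=O)[C@@:7]2(Cl)[C@@H:9]3[CH:4]=[CH:2][C@@:5](Cl)(O3)[C@@H:6]12`, with an oxygen bridge from C5 to C9, and the path on our board is the exo one.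

Now the forecaster's reasoning. The forecaster reasoned that the chlorine on C5 should weaken partner A as the four-carbon component. The forecaster thought that C7 would be the harder carbon to reach, since it carries chlorine and must become a quaternary centre. It expected C5-C6 to be the more advanced contact, and it expected C9-C7 to be the longer one at the saddle point. For the barrier, the forecaster argued that the five-membered ring would give up its cyclic stabilisation reluctantly, that the two chlorines would add to the cost, and that bringing two molecules into one would be paid for as well. The forecaster judged that the adduct would be only weakly bound against falling apart again, so it expected a transition state that is central.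

We turn to the optimised saddle point, where the reacting atoms form a ring of six atoms. We start with the bond to the hydrogen-bearing carbon of partner B, and the geometry has C5-C6 at 2.18 Å at the transition state. On this distance, the forecast of 2.18 Å for C5-C6 came out exactly right, which counts as a hit. The other new contact goes to the chlorine-bearing carbon, and here we find C9-C7 at 2.02 Å. The forecast of 2.40 Å for C9-C7 came out 0.38 Å too long. Side by side, C9-C7 at the transition state, 2.02 Å, is shorter than C5-C6, 2.18 Å. For scale, the adduct ends with C5-C6 at 1.59 Å at the product end of the path and C9-C7 at 1.57 Å.

How far have the bonds come? A word on definitions: bond orders are Wiberg bond orders in the IAO basis and charges are IAO charges, at B3LYP-D3(BJ)/def2-SVP. In these terms C5-C6 has made 45% of its change in bond order at the transition state, and C9-C7 has made 52% of its change in bond order. The forecast that C5-C6 would be the more advanced contact, and C9-C7 the longer one, did not hold. Over the pair, the two forming bonds have made 48% of their change in bond order on average. Inside partner A the saddle point shows C2-C4 with a bond order of 1.62, C5-C2 with a bond order of 1.21 and C4-C9 with a bond order of 1.21. Across partner B it shows C6-C7 with a bond order of 1.28. As for the course of the path, along the path the bonds change in one stage. Where the saddle point lies between the two ends: the blind forecast that the transition state would be central holds: this is a central transition state.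

There is also the flow of charge to look at. At the orbital level, the gap from the HOMO of partner A to the LUMO of partner B at B3LYP-D3(BJ)/def2-SVP, 2.4 eV, is smaller than the gap from the HOMO of partner B to the LUMO of partner A at B3LYP-D3(BJ)/def2-SVP, 7.7 eV. At the saddle point partner A has given up 0.22 e of charge at the transition state.

Now the energies, and for these we fix the convention: the level is ωB97M-V/def2-TZVP//B3LYP-D3(BJ)/def2-SVP in the gas phase and the energies are given in free energy (harmonic, 1 M), unless something else is named; a barrier is counted from the separated molecules. We first ask what it costs to bend each molecule into shape. The decomposition says that the 25.6 kcal/mol of electronic energy to distort partner A, the 18.5 kcal/mol of electronic energy to distort partner B and the electronic interaction energy of -29.4 kcal/mol between them add up to the barrier of 14.7 kcal/mol in electronic energy above the separated molecules at B3LYP-D3(BJ)/def2-SVP in the gas phase. Between the two shares, the electronic distortion energy of partner A at B3LYP-D3(BJ)/def2-SVP in the gas phase, 25.6 kcal/mol, is larger than that of partner B, 18.5 kcal/mol. For the whole reaction the calculation gives a 3.4 kcal/mol reaction energy in free energy (harmonic, 1 M) between the separate, relaxed molecules of the two sides at ωB97M-V/def2-TZVP//B3LYP-D3(BJ)/def2-SVP in the gas phase. What remains on the board is the climb itself, which comes out as a 30.3 kcal/mol barrier in free energy (harmonic, 1 M) above the separated molecules at ωB97M-V/def2-TZVP//B3LYP-D3(BJ)/def2-SVP in the gas phase. Against that number, the blind forecast of 26.0 kcal/mol for the barrier in free energy (harmonic, 1 M) above the separated molecules at ωB97M-V/def2-TZVP//B3LYP-D3(BJ)/def2-SVP in the gas phase came out 4.3 kcal/mol too low.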